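Each of these three compounds comes out of the step with every bond it took in, and its end is drawn just as its start. In all of them, one side of the axis is a ring carrying a methyl group and the other is a ring holding nitrogen atoms. OrbMol v2 (a neural network potential) provided both geometries and energies. The single bond joining the two rings is the moving part in each drawing. In each the step is a biaryl-type turn through the plane.

First comes `CCC(=O)N1CC[C@H](Nc2ncnc3c2[n:3][c:6](-[c:1]2[c:2]([CH3:4])n(CC)c[cH:7]2)[n:5]3C)C1`, molecule A, a purine whose six-membered ring carries an amino link to a pyrrolidine with a propanoyl group on its nitrogen. C6 of the purine holds C1 of a pyrrole ring, which has an ethyl group on its nitrogen. Around C1-C6 of molecule A, N5 bears a methyl group, N3 is bare, C2 bears a methyl group and C7 bears a hydrogen. Going through the plane brings C2 of molecule A past N3 and C7 past N5. The twist of one ring against the other of molecule A reads 0° at the top, against about 35° at the outset and about 35° at the finish. Where C2 of molecule A passes N3, the nearest approach is H4···N3 at 2.25 Å.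

Next is `CCS(=O)(=O)CC[C@]12CC[C@](c3n[n:10][c:14](-[c:11]4[c:8]([CH3:9])ccc[cH:13]4)[n:12]3C)(CC1)CC2`, molecule B, a triazole ring with a cage of three two-carbon bridges on its far carbon, and an ethylsulfonylethyl chain on the opposite bridgehead of that cage. C14 of the triazole holds C11 of a benzene ring. Of the four atoms beside the axis of molecule B, N12 bears a methyl group, N10 is bare, C8 bears a methyl group and C13 bears a hydrogen. At the top C8 of molecule B faces N10 and C13 faces N12. At the outset the twist of one ring against the other of molecule B is about 55°, at the top 0°, at the finish about 55°. At the top, where C8 of molecule B meets N10, H9···N10 is down to 2.49 Å.

Last is `CCC(CC)c1cc(C)n2c1c(=O)[n:21](C)[c:18](-[c:19]1[cH:15]cc(OC)n[c:20]1[CH3:17])[n:16]2`, molecule C, a fused pair of rings, one five-membered and one six-membered, with a ring carbonyl bonded to N21. The five-membered ring carries a methyl group and a pentyl group attached through its middle carbon. C18 holds C19 of a pyridine ring, which has a methoxy group beside its ring nitrogen. Around C19-C18 of molecule C, N21 bears a methyl group, N16 is bare, C20 bears a methyl group and C15 bears a hydrogen. In the flat form of molecule C C20 lines up with N16, and C15 with N21. The twist of one ring against the other of molecule C reads 13° at the top, against about 65° at the outset and about 65° at the finish. At the top, where C20 of molecule C meets N16, H17···N16 is down to 2.42 Å.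

How do the three barriers rank?

Gas-phase electronic energy is meant, counted from the starting form. The calculation returns a 1.2 kcal/mol barrier for molecule A. One starting conformer of each molecule was followed. From there it gives a climb of 6.5 kcal/mol to the saddle point for molecule B, and it gives a barrier of 13.0 kcal/mol for molecule C. The end of molecule A lies at 0.1 kcal/mol against the start, which counts as level. The end minus the start of molecule B comes to 0.3 kcal/mol, and the two count as level. End minus start of molecule C is 0.0 kcal/mol, too little to call one the lower. The barriers rise in the order molecule A, molecule B, molecule C. Keep the far ends of each drawing in view when you read that order: the pyrrolidine, the cage and the pentyl group all sit away from the axis. These molecules differ in more than the groups beside the axis. The three figures come from one calculation on each compound. The potential was trained to match ωB97M-V in def2-TZVPD. Take each figure as the height of one path over the bond. One transition state was located per molecule, and others may exist.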